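`[H]/[N:3]=[C:4](\C)[CH:6]=[C:1]=[NH:7]`

One bond has to be made in this step, N3-N7, and as drawn no bond is broken. The reactant `[H]/[N:3]=[C:4](\C)[CH:6]=[C:1]=[NH:7]` is an open chain: the imine nitrogen N3 is doubly bonded to C4, which carries the methyl group; C4 is joined by a single bond to C6; and C6 begins a cumulated unit that runs through C1 to the terminal nitrogen N7. The two nitrogen atoms are thus the two ends of a chain of five atoms. When N3-N7 closes, the product `C[c:4]1[nH:3][nH+:7][c-:1][cH:6]1` is a five-membered ring, drawn with a positive formal charge on N7 and a negative one on C1, and with a hydrogen on each nitrogen. At the saddle point the reacting atoms form a ring of five atoms.

The saddle point and the minima on both sides of it were optimised at B3LYP-D3(BJ)/def2-SVP in the gas phase; every other level enters as a single point on those geometries. Two things are open. How high is the barrier to closing the ring? And by how much does that number differ among the levels applied to this one saddle point?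

A convention comes before any energy: barriers are counted from the minimum at the reactant end of the path; unless something else is named they are given in electronic energy, in the gas phase, at B3LYP-D3(BJ)/def2-SVP. The geometry's own level yields a 35.1 kcal/mol barrier in electronic energy above the minimum at the reactant end of the path at B3LYP-D3(BJ)/def2-SVP in the gas phase. Leaving out the dispersion correction, the single points give a 35.6 kcal/mol barrier in electronic energy above the minimum at the reactant end of the path at B3LYP/def2-SVP//B3LYP-D3(BJ)/def2-SVP in the gas phase. With the remaining level the same structures give a 41.2 kcal/mol barrier in electronic energy above the minimum at the reactant end of the path at M06-2X/def2-TZVP//B3LYP-D3(BJ)/def2-SVP in the gas phase.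

The energy of the ring relative to the open chain is a separate matter. For the optimisation level the result is a reaction energy of 22.6 kcal/mol in electronic energy between the minima at the two ends of the path at B3LYP-D3(BJ)/def2-SVP in the gas phase. The uncorrected single points yield a reaction energy of 23.1 kcal/mol in electronic energy between the minima at the two ends of the path at B3LYP/def2-SVP//B3LYP-D3(BJ)/def2-SVP in the gas phase. The third treatment returns a reaction energy of 23.9 kcal/mol in electronic energy between the minima at the two ends of the path at M06-2X/def2-TZVP//B3LYP-D3(BJ)/def2-SVP in the gas phase.

What remains are the shifts of the barrier against the geometry's own level, taken in the same sequence. As for the dispersion correction, at B3LYP-D3(BJ)/def2-SVP, in electronic energy, the D3(BJ) dispersion term moves the barrier, counted from the minimum at the reactant end of the path, by 0.5 kcal/mol, which counts as about the same. For the other change of level, going from B3LYP-D3(BJ)/def2-SVP to M06-2X/def2-TZVP//B3LYP-D3(BJ)/def2-SVP, in electronic energy in the gas phase, raises the barrier, counted from the minimum at the reactant end of the path, by 6.2 kcal/mol.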